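The forecaster reasoned from `COCC[S:7]C.C[CH:9](C)[Cl:8]>>COCC[S@@+:7](C)[CH:9](C)C.[Cl-:8]` that a neutral sulfur would attack C9 and that the chloride would leave.

As drawn, from left to right, this step is a bimolecular alkylation of a sulfide by an alkyl halide to a sulfonium salt.

Partner A is `COCC[S:7]C`, which bears S7, and partner B is `C[CH:9](C)[Cl:8]`, which bears Cl8 and C9. On the board, S7 carries a methyl group and a methoxyethyl arm, and C9 carries two methyl groups and Cl8. Across the arrow, S7-C9 forms and C9-Cl8 breaks, and these are the two bonds that change. On the right, S7 bears a formal positive charge and Cl8 a formal negative one.

Let us stay with the forecaster's line of thought for a moment. The forecaster judged the sulfide to be a weak nucleophile. The forecaster reasoned that the two methyl groups on C9 would stand in the way of an approach from the back. The forecaster assumed that the two partners would lose entropy on locking into a line. All three should add to the barrier. At the transition state, the forecaster expected C9-Cl8 to be stretched beyond its normal length. The forecaster reasoned that S7-C9 would still be long because the sulfur atom was large. The forecaster judged that bond breaking would have come about as far as bond making, and that the transition state would be central.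

Now we take up the geometry, beginning with the bond that breaks, where the optimised structure has a C9-Cl8 distance of 1.87 Å at the reactant end of the path. At the transition state we find a C9-Cl8 distance of 2.56 Å at the transition state. The forecast of 2.35 Å for C9-Cl8 was 0.21 Å too short.

We stay at the transition state and look across to the other bond, with an S7-C9 distance of 2.67 Å. The forecast of 2.45 Å for S7-C9 was 0.22 Å too short. At the far end of the path, the calculation has an S7-C9 distance of 1.86 Å at the product end of the path.

Lengths are one view of the step, and we want a second one from the electrons. The charges are IAO charges and the bond orders are of Wiberg's kind, in the IAO basis, at B3LYP-D3(BJ)/ma-def2-SVP (with p functions on hydrogen). The three reacting atoms carry a charge of 0.04 e on S7 at the reactant end of the path, a charge of -0.02 e on C9 and a charge of -0.22 e on Cl8. Moving along, the transition state has a charge of 0.20 e on S7 at the transition state, a charge of 0.12 e on C9 and a charge of -0.74 e on Cl8.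

How far have the two bonds come? The same structure shows an S7-C9 bond order of 0.28 and a C9-Cl8 bond order of 0.33. S7-C9 has covered 31% of the way to its product bond order, and C9-Cl8 has covered 65% of the way to its product bond order. On average the two forming and breaking bonds stand at 48% of their change in bond order. The blind forecast that the transition state would be central holds: the transition state is central. Comparing the two bonds directly, at the transition state, C9-Cl8 is further along than S7-C9. Bond breaking thus leads bond making, against the forecast that the two would have come about equally far.

What about the orbitals of the two partners as they meet? Here the gap from the HOMO of partner A to the LUMO of partner B at B3LYP-D3(BJ)/ma-def2-SVP (with p functions on hydrogen), 6.4 eV, is smaller than the gap from the HOMO of partner B to the LUMO of partner A at B3LYP-D3(BJ)/ma-def2-SVP (with p functions on hydrogen), 8.6 eV.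

We turn to the energies, and barriers are counted from the complex of the two partners; unless something else is named they are given in free energy (harmonic, 1 M), in a conductor-like polarizable continuum model of acetonitrile, at B3LYP-D3(BJ)/def2-TZVP//B3LYP-D3(BJ)/ma-def2-SVP (with p functions on hydrogen); the geometries were optimised in that medium too. What does each partner pay to reach its shape at the transition state? In the calculation, the electronic distortion energy of partner B at B3LYP-D3(BJ)/ma-def2-SVP (with p functions on hydrogen) in a conductor-like polarizable continuum model of acetonitrile, 23.4 kcal/mol, is larger than that of partner A, 1.2 kcal/mol. Once the two distorted partners meet, we have an electronic interaction energy of -9.8 kcal/mol between the two distorted partners at the transition state at B3LYP-D3(BJ)/ma-def2-SVP (with p functions on hydrogen) in a conductor-like polarizable continuum model of acetonitrile. The 1.2 kcal/mol of electronic energy to distort partner A, the 23.4 kcal/mol of electronic energy to distort partner B and the electronic interaction energy of -9.8 kcal/mol between them add up to the barrier of 14.8 kcal/mol in electronic energy above the separated molecules at B3LYP-D3(BJ)/ma-def2-SVP (with p functions on hydrogen) in a conductor-like polarizable continuum model of acetonitrile.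

The two ends of the path are linked by a reaction energy in free energy (harmonic, 1 M) between the minima at the two ends of the path at B3LYP-D3(BJ)/def2-TZVP//B3LYP-D3(BJ)/ma-def2-SVP (with p functions on hydrogen) in a conductor-like polarizable continuum model of acetonitrile that comes to -0.3 kcal/mol. That leaves the question of how high the climb is, and the calculation arrives at a 20.7 kcal/mol barrier in free energy (harmonic, 1 M) above the complex of the two partners at B3LYP-D3(BJ)/def2-TZVP//B3LYP-D3(BJ)/ma-def2-SVP (with p functions on hydrogen) in a conductor-like polarizable continuum model of acetonitrile. The blind forecast of 29.0 kcal/mol for the barrier in free energy (harmonic, 1 M) above the complex of the two partners at B3LYP-D3(BJ)/def2-TZVP//B3LYP-D3(BJ)/ma-def2-SVP (with p functions on hydrogen) in a conductor-like polarizable continuum model of acetonitrile was 8.3 kcal/mol too high.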